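`COC(=O)Oc1cccc([C:3]#[N+:1][S-:8])c1.Cl[C:9]#[CH:2]`

Two bonds have to form, C3-C9 and S8-C2, and none has to break outright, in `COC(=O)Oc1cccc([C:3]#[N+:1][S-:8])c1.Cl[C:9]#[CH:2]>>COC(=O)Oc1cccc(-[c:3]2[n:1][s:8][cH:2][c:9]2Cl)c1`. C3-N1 and C9-C2 are the two that change without breaking: each is drawn as a triple bond among the reactants and as a ring bond in the product.

Read the aryl reactant as a chain. The benzene ring carries C3, C3 is triply bonded to N1, and N1 carries S8. N1 bears the formal plus charge and S8 the formal minus charge, and the two ends of the chain are C3 and S8. The benzene ring also carries a methyl carbonate group, joined through oxygen and meta to C3. That group comes through the reaction unchanged as drawn.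

The other reactant is chloroacetylene. C9 carries the chlorine, C2 carries the hydrogen, and the two carbons are triply bonded to each other.

Now bring the two together. The ends of the chain meet the ends of the alkyne: C3 bonds to C9, and S8 bonds to C2. Count around the new ring in the product: C3, N1, S8, C2, C9, five atoms, with N1 and S8 bonded to each other as they were. That ring is an isothiazole. The drawn product fixes the orientation: the chlorine stands on C9, next to C3, which keeps the aryl group, and the hydrogen stands on C2, next to sulfur. No atom leaves, and everything in the two reactants ends up in the product.

What I want from the calculation is the height of the barrier to this ring closure.

No structure was relaxed in a solvent: each number there rests on single points at the gas-phase geometries and is set against the gas phase; energies are electronic, at B3LYP-D3(BJ)/def2-SVP, the barrier counted from the complex of the two partners; 0.5 kcal/mol or less counts as about the same. The calculation gives this ring closure a barrier of 16.3 kcal/mol in the gas phase. In acetonitrile the conductor-like model raises the barrier by 0.6 kcal/mol and SMD raises it by 0.7 kcal/mol. In toluene the conductor-like model raises the barrier by 0.3 kcal/mol and SMD raises it by 0.7 kcal/mol: the first counts as about the same as in the gas phase. The methyl carbonate group stands on the benzene ring in both the reactant and the product. Acetonitrile and toluene leave the barrier about where the other does, 0.3 kcal/mol apart, both in the conductor-like model. By charge is meant the IAO charge. The labelled atoms are C3, N1 and S8 of the chain and C9 and C2 of the alkyne, and at them C3-C9 and S8-C2 form, and C3-N1 and C9-C2 go from triple bonds as drawn to ring bonds. The labelled atoms bear about as much charge, whatever its sign, at the transition state as at the reactant end of the path. Of every 100 steps computed alike whose labelled atoms bear about as much charge, signs aside, at the transition state, acetonitrile in the conductor-like model lowers the barrier in 46, leaves it about the same in 36 and raises it in 18: this step is one of the 18 with the higher barrier; in SMD acetonitrile raises this step's barrier.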